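Two bonds change in `C(=O)(N[C@H](C)[C@H]1CC[C@@H](c2c(C)[c:5]([F:6])ncc2)CC1)c1ccc(Cl)cc1.c1ccc([S-:4])cc1>>c1c(Cl)ccc(C(N[C@@H]([C@H]2CC[C@H](CC2)c2ccn[c:5]([S:4]c3ccccc3)c2C)C)=O)c1.[F-:6]`: C5-S4 forms and C5-F6 breaks. In kind, the step is an attack by an anionic nucleophile at a halogen-bearing aromatic carbon. Now look at the drawn atoms. C5 stands in the ring between the ring nitrogen and the carbon that bears the methyl group, and it carries F6. S4 carries the negative charge of the thiophenolate. The cyclohexane ring with its amide side chain stands unchanged on both sides of the arrow.

So ask yourself: how high is the barrier for this step? In which kind of energy do you quote it? And from which zero do you count? One saddle point carries several numbers, all correct, and you have to fix a convention before you quote any of them.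

Throughout, the scale is gas-phase electronic energy, from the isolated molecules, where nothing else is named. A neural network potential named OrbMol v2 gave both energies and geometries. What is the bare figure, then? This step has a 9.3 kcal/mol barrier, in electronic energy, above the separate molecules. One starting conformer underlies the barrier.

Now change the kind of energy. Here you go from bare electronic energy directly to free energy. What does the treatment of low modes after Grimme do? It places each vibration between an oscillator and a free rotor, and the softer the vibration, the closer to the rotor. How far does the change move the barrier? In free energy (low modes after Grimme, at 298 K and 1 atm), the barrier from the isolated molecules stands 12.9 kcal/mol higher than in electronic energy. The calculation returns a 22.2 kcal/mol barrier, in free energy, above the isolated molecules.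

Next, take the zero. For two partners, where can you begin the count? You have the isolated molecules, and you have the minimum that the two partners form with each other. How far apart do those two zeros lie? From the complex of the two partners the electronic barrier is 18.7 kcal/mol higher than from the isolated molecules. Here you read a 28.0 kcal/mol barrier, in electronic energy, above the complex of the two partners. Its companion is a 27.1 kcal/mol barrier, in free energy, above the complex of the two partners.

And where does the step lead? It has a reaction energy of 23.1 kcal/mol, in electronic energy, from one end of the path to the other, where the products stay together as one complex (a count from the complex of the reactants, not from the isolated molecules). The potential was built to copy ωB97M-V with def2-TZVPD. The energy of the saddle point was lowered by three tenths of a kcal/mol, to agree with DFT on like steps.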